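How far does the barrier of `N[CH2:1]N.N[CH:4]=[O:3]>>N[C@@H:4]([OH:3])[CH:1](N)N` depend on the kind of calculation, and what do I allow for on a next step like it?

Two bonds have to be made, C1-C4 and H1-O3, one has to be broken, C1-H1, and C4-O3 drops to a single bond. Those four changes are the whole of this step. By its class are meant the steps of two public data sets, computed anew, that share its pattern of bonds formed, broken and changed in order between the same elements.

Now take the molecules one at a time. One partner, `N[CH2:1]N`, is methanediamine: C1 is a saturated carbon that bears two amino groups and two hydrogens, and H1 is one of those two hydrogens. The other partner, `N[CH:4]=[O:3]`, is formamide: C4 bears an amino group and a hydrogen, and it is joined to O3 by a double bond. So the reacting atoms are a carbon and a hydrogen on one side and a carbon and an oxygen on the other. H1 leaves C1 and ends on O3, while C1 ends on C4. The amino groups on C1 and C4 and the hydrogen on C4 keep their bonds as drawn. No atom is lost: the two molecules join into one, so the step adds C1 and H1 across C4-O3. At the saddle point the reacting atoms form a ring of four atoms: C1, C4, O3 and H1. The product, `N[CH:1](N)[C@@H:4](N)[OH:3]`, is new in the C1-C4 bond that joins the two carbons and in the hydroxyl group that O3 now forms with the former H1. C1 now bears two amino groups, one hydrogen and C4; C4 bears an amino group, a hydrogen, O3 and C1, four different neighbours, and the structure is drawn with a defined configuration at C4.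

Gas phase, electronic energies, barriers from the separated molecules; the geometries come from B3LYP-D3(BJ)/def2-SVP. +1.2 kcal/mol: by so much this step's barrier moves from M06-2X/def2-TZVP, 78.0 kcal/mol, to ωB97M-V/def2-TZVP, 79.2 kcal/mol. In its class, 89 steps computed alike, the same change comes to +0.6 kcal/mol in the median and to between -0.9 kcal/mol and +1.2 kcal/mol in eight of ten: this step lies at the upper edge of that span. What to allow for on a next step of this class computed alike: 1.5 kcal/mol around the barrier at M06-2X/def2-TZVP with the class's median added, as in eight of ten or more of these steps. For this step the sum is 78.6 kcal/mol and the barrier at ωB97M-V/def2-TZVP 79.2 kcal/mol: 0.6 kcal/mol apart, within the allowance; with nothing added the two barriers lie 1.2 kcal/mol apart; this step is itself among the 89 steps counted.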